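`C=[C:4](C)[CH2:2][NH:9][C:7](C)=O`

Look for C7-C4, C2-C4 and N9-C7, the bonds to be made and broken, in this step: `C=[C:4](C)[CH2:2][NH:9][C:7](C)=O>>[NH:9]=[CH2:2].C=[C:4](C)[C:7](C)=O`. A class here gathers steps in which the same bonds change; in this step a carbon-carbon bond forms, a carbon-carbon bond breaks, a carbon-nitrogen bond breaks and a carbon-nitrogen single bond becomes a double bond; its fellow members are steps that start from one molecule, from two public data sets, recomputed here. Membership goes by the changing bonds and by which of them share an atom, not by what else the molecule bears; the largest member has 10 non-hydrogen atoms. What is the molecule you start from? It is an open chain, a secondary amide. N9 bears one hydrogen and stands between C2 and C7. C7 is the carbonyl carbon: it bears the oxygen by a double bond, and it bears a methyl group. C2 is a methylene group, and its other neighbour is C4. C4 is an alkene carbon: it bears a methyl group and a double bond to a terminal methylene group. Where does the chain come apart? In two places: C2-C4 breaks and N9-C7 breaks. Which atoms get new partners? C7-C4 forms, and C2-N9 rises to a double bond. At the saddle point the reacting atoms C2, C4, C7 and N9 form a ring of four atoms. What do you get at the end? Two molecules: an imine, in which C2 bears two hydrogens and N9 bears one, and a ketone, in which the carbonyl carbon C7 now bears the alkene carbon C4. On geometries from B3LYP-D3(BJ)/def2-SVP throughout: electronic energies in the gas phase, with barriers from the minimum at the reactant end of the path. From B3LYP-D3(BJ)/def2-SVP to ωB97M-V/def2-TZVP this step's barrier goes from 98.4 kcal/mol to 99.7 kcal/mol: by +1.3 kcal/mol. Over 162 steps of the class, computed alike, that change has a median of +2.0 kcal/mol; its middle eight tenths run from -2.4 kcal/mol to +4.5 kcal/mol: this step lies inside that span. The class moves by +2.0 kcal/mol in the median, by less than its allowance; on a single step the median may help or not; for a next step computed alike expect the barrier at ωB97M-V/def2-TZVP within 4.4 kcal/mol of its barrier at B3LYP-D3(BJ)/def2-SVP plus the class's median: it held in eight of ten or more of these steps. This step itself: 98.4 kcal/mol at B3LYP-D3(BJ)/def2-SVP against 99.7 kcal/mol at ωB97M-V/def2-TZVP, 1.3 kcal/mol apart; with the median added 100.4 kcal/mol, 0.7 kcal/mol apart: within the allowance. This step is itself among the 162 steps counted.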